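What has to be known before any energy means anything? Begin with the drawing, `O=[S:5]1(=O)[CH2:3][CH:7]=[CH:8][C@@H:1]1c1ccc(Cl)cc1`: a five-membered ring of one sulfur and four carbons. C1 carries a chlorophenyl group and a hydrogen and is bonded to S5, which holds two oxygens. C3, also bonded to S5, is a methylene carbon. Between C3 and C1 lie C7 and C8, joined by the ring's double bond.

The reaction takes S5 out of the ring with both its oxygens. C3-S5 and C1-S5 break. C3-C7 and C8-C1 each rise to a double bond, and C7-C8 drops to a single bond. What leaves is sulfur dioxide, `O=S=O`; what remains is the diene `C=C/C=C\c1ccc(Cl)cc1`.

The saddle point between these sides and the minima on both were optimised at B3LYP-D3(BJ)/def2-SVP. Every other level below is a single point on those geometries. How high is the saddle point? What separates the two sides in energy? And does either answer depend on the level? Those questions stay open until numbers arrive.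

For all that comes, energies are given in electronic energy at B3LYP-D3(BJ)/def2-SVP in the gas phase, unless something else is named, and a barrier is counted from the reactant at its lowest located minimum. At the geometry's own level, the calculation finds a barrier in electronic energy above the reactant at its lowest located minimum at B3LYP-D3(BJ)/def2-SVP in the gas phase that comes to 19.1 kcal/mol. Between the two sides stands a reaction energy of 6.4 kcal/mol in electronic energy between the separate, relaxed molecules of the two sides at B3LYP-D3(BJ)/def2-SVP in the gas phase.

How much of that belongs to the level? A sceptic changes one thing at a time, and the first change touches the basis set alone. That change yields a barrier in electronic energy above the reactant at its lowest located minimum at B3LYP-D3(BJ)/def2-TZVP//B3LYP-D3(BJ)/def2-SVP in the gas phase that comes to 24.3 kcal/mol. For the two sides it brings a reaction energy of 10.1 kcal/mol in electronic energy between the separate, relaxed molecules of the two sides at B3LYP-D3(BJ)/def2-TZVP//B3LYP-D3(BJ)/def2-SVP in the gas phase. What is the shift in the barrier? Set against B3LYP-D3(BJ)/def2-SVP, B3LYP-D3(BJ)/def2-TZVP//B3LYP-D3(BJ)/def2-SVP raises the barrier, counted from the reactant at its lowest located minimum, by 5.2 kcal/mol, both in electronic energy in the gas phase.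

And with a different functional? One is available here with two basis sets, taken in turn. The first of these levels arrives at a barrier in electronic energy above the reactant at its lowest located minimum at M06-2X/6-31G(d)//B3LYP-D3(BJ)/def2-SVP in the gas phase that comes to 29.8 kcal/mol. Its figure for the two sides is a reaction energy of 13.7 kcal/mol in electronic energy between the separate, relaxed molecules of the two sides at M06-2X/6-31G(d)//B3LYP-D3(BJ)/def2-SVP in the gas phase. The shift needs stating too: set against B3LYP-D3(BJ)/def2-SVP, M06-2X/6-31G(d)//B3LYP-D3(BJ)/def2-SVP raises the barrier, counted from the reactant at its lowest located minimum, by 10.6 kcal/mol, both in electronic energy in the gas phase.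

Now the second basis set with that functional. Here the saddle point stands at a barrier in electronic energy above the reactant at its lowest located minimum at M06-2X/def2-TZVP//B3LYP-D3(BJ)/def2-SVP in the gas phase that comes to 31.6 kcal/mol. The two sides are separated by a reaction energy of 14.6 kcal/mol in electronic energy between the separate, relaxed molecules of the two sides at M06-2X/def2-TZVP//B3LYP-D3(BJ)/def2-SVP in the gas phase. Again the shift: set against B3LYP-D3(BJ)/def2-SVP, M06-2X/def2-TZVP//B3LYP-D3(BJ)/def2-SVP raises the barrier, counted from the reactant at its lowest located minimum, by 12.5 kcal/mol, both in electronic energy in the gas phase.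

One further functional remains to be asked. Its level returns a barrier in electronic energy above the reactant at its lowest located minimum at PBE0-D3(BJ)/def2-TZVP//B3LYP-D3(BJ)/def2-SVP in the gas phase that comes to 32.2 kcal/mol. For the two sides it returns a reaction energy of 21.9 kcal/mol in electronic energy between the separate, relaxed molecules of the two sides at PBE0-D3(BJ)/def2-TZVP//B3LYP-D3(BJ)/def2-SVP in the gas phase. The last question is the shift, and set against B3LYP-D3(BJ)/def2-SVP, PBE0-D3(BJ)/def2-TZVP//B3LYP-D3(BJ)/def2-SVP raises the barrier, counted from the reactant at its lowest located minimum, by 13.0 kcal/mol, both in electronic energy in the gas phase.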